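The bonds that have to be made and broken can be read from the labels of the reaction `O=C[C:1]1=[C:3](Cl)[CH2:4][O:6][C:8](=O)[CH2:2]1>>O=C[C:1]([C:3](Cl)=[CH2:4])=[CH2:2].O=[C:8]=[O:6]`. As drawn, from left to right, this step is a retro-hetero-Diels-Alder loss of carbon dioxide from a 3,6-dihydro-2-pyranone to a diene.

Two ring bonds have to break: C2-C8 and C4-O6. As drawn, no bond forms between atoms that were apart in the reactant; what is made are double bonds between atoms that are already joined. The reactant `O=C[C:1]1=[C:3](Cl)[CH2:4][O:6][C:8](=O)[CH2:2]1` is a six-membered ring of five carbons and one oxygen, running C1, C3, C4, O6, C8, C2 and back to C1. C1 and C3 share the ring double bond. C1 carries the formyl group, and C3 carries the chlorine atom. C4 and C2 are the two methylene groups of the ring: C4 is joined to the ring oxygen O6, and C2 to the carbonyl carbon C8. C8, O6 and the carbonyl oxygen on C8 make up the ester group of the ring, and this unit is what leaves.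

O6-C8 rises to a double bond, which gives C8 two double bonds to oxygen in the linear molecule `O=C=O`. C2-C1 rises to a double bond, C3-C4 rises to a double bond, and C1-C3 drops to a single bond. The ring is open in `[CH2:4]=[C:3](Cl)[C:1](=[CH2:2])C=O`, a diene whose two ends are the methylene carbons C2 and C4. The formyl group and the chlorine atom keep their places on C1 and C3, and every hydrogen stays on the carbon that held it in the reactant.

Counted from the reactant at its lowest located minimum: electronic energies, gas phase, geometries from B3LYP-D3(BJ)/def2-SVP throughout. 47.2 kcal/mol at B3LYP-D3(BJ)/def2-SVP, 44.6 kcal/mol at B3LYP-D3(BJ)/def2-TZVP: this step's barrier moves by -2.6 kcal/mol between the two. In its class, 476 steps computed alike, the same change comes to -2.9 kcal/mol in the median and to between -3.5 kcal/mol and -2.3 kcal/mol in eight of ten: this step lies inside that span. A next step of this class computed alike: its barrier at B3LYP-D3(BJ)/def2-SVP plus the class's median, give or take 0.6 kcal/mol, is what to expect at B3LYP-D3(BJ)/def2-TZVP: it held in eight of ten or more of these steps. For this step the sum is 44.3 kcal/mol and the barrier at B3LYP-D3(BJ)/def2-TZVP 44.6 kcal/mol: 0.3 kcal/mol apart, within the allowance.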